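In `C[C:8]#[N+:2][O-:9].CN(C)[C:7]#[N:6]>>CN(C)[c:7]1[o:9][n:2][c:8](C)[n:6]1`, a methyl group sits on C8, and a dimethylamino group, joined through its nitrogen, sits on C7.

The step drawn here, read from left to right, is a 1,3-dipolar cycloaddition of a nitrile oxide to a nitrile.

What are the molecules on the two sides? `C[C:8]#[N+:2][O-:9]` is the nitrile oxide, with a triple bond C8-N2, a formal positive charge on N2 and a formal negative charge on O9. `CN(C)[C:7]#[N:6]` is the nitrile, with a triple bond C7-N6. `C[c:8]1[n:2][o:9][c:7](N(C)C)[n:6]1` is the one product, an uncharged molecule with a five-membered ring of O9, N2, C8, N6 and C7.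

Which bonds are new? C8-N6 forms and O9-C7 forms, and each of them joins one reactant to the other.

Which bonds are gone? No drawn bond is gone: C8-N2 and N6-C7 are triple bonds on the left and ring bonds on the right.

What becomes of the formal charges? Those of N2 and O9 are absent on the product side.

The two levels differ in how the energy is computed, not in the structures: the geometries are those of B3LYP-D3(BJ)/def2-SVP; each reaction energy is taken between the separate, relaxed molecules of the two sides; electronic energies in the gas phase are used throughout.

For this step the calculation gives a reaction energy of -64.7 kcal/mol at B3LYP-D3(BJ)/def2-SVP and of -58.7 kcal/mol at B3LYP-D3(BJ)/def2-TZVP; the shift is +6.0 kcal/mol.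

Among the 66 steps counted for this class, the median shift is +5.7 kcal/mol and eight of ten fall between +4.7 kcal/mol and +6.2 kcal/mol; among those counted, this step lies inside that span.

With a further step of this class in hand, the estimate of the reaction energy at B3LYP-D3(BJ)/def2-TZVP is the value at B3LYP-D3(BJ)/def2-SVP plus 5.7 kcal/mol; 1.0 kcal/mol is the margin (how far that span reaches from its median); the margin is on the shift between the two levels alone, not on how accurate either level is.

For this step the rule yields -64.7 kcal/mol plus 5.7 kcal/mol, that is -59.0 kcal/mol; the value computed at B3LYP-D3(BJ)/def2-TZVP is -58.7 kcal/mol, a gap of 0.3 kcal/mol, inside the margin.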